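How much does a trifluoromethyl radical have to pay to bond to this alkene? The step as drawn is `c1(OC)ccc(c(OC)c1)C([C:3]([C@@H](c1ccc([N+]([O-])=O)cc1)OC(C)=O)=[CH2:2])=O.F[C:1](F)F>>CC(O[C@H](c1ccc([N+]([O-])=O)cc1)[C:3]([CH2:2][C:1](F)(F)F)C(=O)c1ccc(cc1OC)OC)=O`. The drawing shows an addition of a carbon radical to the unsubstituted end of an alkene that bears a carbonyl group.

Begin with the structures. C1 is the radical carbon and carries three fluorine atoms. C2 is the methylene end of the alkene and carries two hydrogens. C3, the inner alkene carbon, carries two groups: a carbonyl group joined to a dimethoxyphenyl ring, and a stereogenic carbon that bears an acetoxy group and a nitrophenyl ring. One bond forms, C2-C1. C2-C3 turns into a single bond. In the product C3 has three bonds and is the radical centre.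

Two things about the geometry have to be known. How close do C1 and C2 stand at the saddle point? And how much of the change in C2-C3 shows there? At the saddle point the computation returns C2-C1 of length 2.41 Å in the transition state, against C2-C1 measuring 1.52 Å at the path's end. For the alkene bond, the reactant has C2-C3 of length 1.32 Å at the path's reactant end, the transition state has C2-C3 of length 1.34 Å at the saddle point, and the product has C2-C3 of length 1.49 Å in the path's last minimum.

The opening question asks about cost, and a length is silent on cost. For the energies, counting starts at the complex of the two partners, in gas-phase free energy (298 K and 1 atm, Grimme's treatment of low modes). The energies and geometries are those of OrbMol v2 (a neural network potential).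

So how high is the climb? This addition has a barrier of 3.2 kcal/mol. And where does the step end? The computation shows a reaction energy that comes to -37.9 kcal/mol from the first minimum to the last. A single arrangement and conformer of the partners was followed, and a lower one may exist. The potential was fitted to ωB97M-V/def2-TZVPD.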